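We begin with the bonds, labels on the board: `Oc1ccc(CC[C@H](/C=C/C=C/c2ccccc2)[OH:8])cc1O.Cn1cc[n+:9]([C:3](C)=O)c1.CC(C)C(=O)[O-:7]>>C[C:3](=O)[O:8][C@@H](/C=C/C=C/c1ccccc1)CCc1ccc(O)c(O)c1.CC(C)C(=O)[OH:7].Cn1cc[n:9]c1`. O8-C3 and H8-O7 form; C3-N9 and O8-H8 break. As drawn, the step is an acyl transfer from an acyl imidazolium ion to an alcohol, with a carboxylate taking the proton.

Now let us read the neighbours of these atoms. O8 is the hydroxyl oxygen of the substrate. Its carbon bears a phenyl-capped dienyl chain and a two-carbon link to a ring with two adjacent hydroxyl groups of its own. C3 is the carbonyl carbon of the acetyl methylimidazolium; it carries a methyl group and is bonded to N9, the ring nitrogen drawn with the formal positive charge. O7 is the oxygen of the isobutyrate drawn with the formal negative charge. H8 is bonded to O8 in the reactants and to O7 in the products. In the products C3 carries O8 in place of N9, so the substrate has become an acetate ester, and the imidazole ring is neutral.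

That gives us our questions. How long is each of these four bonds at the saddle point? Does H8 stand nearer O8 or O7 there? How large is the barrier, and where does the step come out?

For the bonds that break, the calculation gives C3-N9 of length 1.45 Å at the path's start and O8-H8 measuring 0.98 Å at the start of the path. The saddle point has an O8-C3 distance of 1.82 Å and H8-O7 at 1.24 Å and C3-N9 at 1.53 Å and O8-H8 at 1.17 Å. What about the new bonds on the other side of it? The optimised structures give O8-C3 at 1.34 Å at the path's product end and H8-O7 measuring 1.01 Å at the product end of the path.

One word on terms before we go on: the bond orders are Wiberg's, taken from GFN2-xTB. How far has each bond changed at the saddle point? For the two new bonds we find an O8-C3 bond order of 0.43 at the saddle point and an H8-O7 bond order of 0.38. The two bonds that break show a C3-N9 bond order of 0.80 and an O8-H8 bond order of 0.44.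

Now we turn to the energy, with one convention on the board: counting starts at the minimum on the reactant side, in gas-phase electronic energy; at the reactant end the molecules form one complex. The source of both geometries and energies is OrbMol v2, a neural network potential. The potential stands in for ωB97M-V/def2-TZVPD. Each electronic energy carries a correction from a small network taught on like steps at the potential's target DFT level. What is the barrier, then? For this step we have a 15.0 kcal/mol barrier. And where does the step come out? The calculation places it at a reaction energy of -27.8 kcal/mol from the first minimum to the last, where the products lie together as one complex. Just one starting arrangement and conformer of the partners was followed. Zero-point energy is missing from the electronic energies, and a hydrogen moves in this step. Not drawn is a hydrogen bond at the start and at the end, from a hydroxyl hydrogen that stays on its atom to an oxygen (two bonds from O7). Not drawn is a hydrogen bond at the end, from the former H8 to N9. The path ends with the imidazole off the carbon, and a shallow adduct in between cannot be ruled out at the reference level.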